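Both paths start from one molecule, `CC(C)O/C=C1\CC(=O)O1`, and both end in two separate molecules. It holds a ring of four atoms: an alkene carbon, a methylene carbon, a carbonyl carbon and a ring oxygen. The double bond of the alkene carbon leaves the ring and reaches a carbon that bears an isopropoxy group. With labels the molecule reads `CC(C)O/C=[C:1]1\[CH2:7][C:4](=O)[O:2]1`, and the ring runs C1, C7, C4, O2 and back to C1. Each path breaks two ring bonds that lie opposite each other, and the ring has two such pairs. That is the whole fork.

One way is `CC(C)O/C=[C:1]1\[CH2:7][C:4](=O)[O:2]1>>CC(C)OC=[C:1]=[O:2].O=[C:4]=[CH2:7]`. Here C7-C1 breaks and C4-O2 breaks. C7-C4 rises to a double bond, and O2-C1 rises to a double bond. Out come two ketenes, `CC(C)OC=C=O` and `C=C=O`.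

The other way is `CC(C)O/C=[C:1]1\[CH2:7][C:4](=O)[O:2]1>>CC(C)OC=[C:1]=[CH2:7].O=[C:4]=[O:2]`. Here C7-C4 breaks and O2-C1 breaks. C7-C1 rises to a double bond, and C4-O2 rises to a double bond. Out come `C=C=COC(C)C` and carbon dioxide.

Drawn structures give the bonds at the two ends of each path and stop there. What has to be known about the stretch between? How far has each pair of breaking bonds come at its transition state? Does one bond of a pair lead the other? How high is each barrier? How does charge sit on the four ring atoms at each saddle point? For all talk of bonds and atoms below, charges are IAO charges and bond orders are Wiberg bond orders in the IAO basis, at B3LYP-D3(BJ)/def2-SVP.

Take the loss of a ketene path. How far have its two breaking bonds come? In the calculation, the two breaking bonds have made 54% of their change in bond order on average at the transition state of the loss of a ketene path. Where along the path does that saddle point stand? Here the transition state of the loss of a ketene path is central. Which of the pair leads? The optimised structure answers plainly: at the transition state of the loss of a ketene path, C4-O2 is further along than C7-C1.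

Now the other path, under the same three questions. Its saddle point has its own account of the bonds: the two breaking bonds have made 62% of their change in bond order on average at the transition state of the loss of carbon dioxide path. As for its place, the transition state of the loss of carbon dioxide path is late. And within the pair, at the transition state of the loss of carbon dioxide path, O2-C1 is further along than C7-C4.

None of this gives a height, and the heights have to be asked for separately. For these, unless the sentence names something else, read every energy as electronic energy at ωB97M-V/def2-TZVP on geometries from B3LYP-D3(BJ)/def2-SVP in the gas phase and every barrier as measured from the reactant at its lowest located minimum. Set side by side, the barrier in electronic energy above the reactant at its lowest located minimum at ωB97M-V/def2-TZVP//B3LYP-D3(BJ)/def2-SVP in the gas phase on the loss of carbon dioxide path, 51.3 kcal/mol, and that on the loss of a ketene path, 52.2 kcal/mol, are about the same. As a gap, the barrier in electronic energy above the reactant at its lowest located minimum at ωB97M-V/def2-TZVP//B3LYP-D3(BJ)/def2-SVP in the gas phase of the loss of a ketene path and that of the loss of carbon dioxide path lie 0.9 kcal/mol apart, which counts as about the same. On the question of a winner, the loss of carbon dioxide path and the loss of a ketene path lie too close to name a winner.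

What of the far ends of the two paths, with the products apart? In the calculation, the reaction energy in electronic energy between the separate, relaxed molecules of the two sides at ωB97M-V/def2-TZVP//B3LYP-D3(BJ)/def2-SVP in the gas phase on the loss of a ketene path, 36.3 kcal/mol, is higher than that on the loss of carbon dioxide path, -0.2 kcal/mol.

Then what separates the two transition states? Start with the bonds. How far apart do the pairs stand in mean progress? Computed, the mean share of their change in bond order that the two breaking bonds have made at the transition state of the loss of carbon dioxide path, 62%, is larger than that at the transition state of the loss of a ketene path, 54%. How even is the change within each pair? On that measure, the synchronicity at the transition state of the loss of carbon dioxide path, 0.76, is larger than that at the transition state of the loss of a ketene path, 0.44.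

Next the charges, walking round the ring. At the methylene carbon, the charge on C7 at the transition state of the loss of carbon dioxide path, -0.40 e, is more negative than that at the transition state of the loss of a ketene path, -0.33 e. At the carbonyl carbon, the charge on C4 at the transition state of the loss of carbon dioxide path, 0.60 e, is more positive than that at the transition state of the loss of a ketene path, 0.53 e. At the ring oxygen, the charge on O2 at the transition state of the loss of carbon dioxide path, -0.49 e, is more positive than that at the transition state of the loss of a ketene path, -0.55 e. At the alkene carbon, the charge on C1 at the transition state of the loss of carbon dioxide path, 0.10 e, is more negative than that at the transition state of the loss of a ketene path, 0.25 e.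

One check remains for a sceptical reader: the two barriers once again, from the method that built the geometries. There, the barrier in electronic energy above the reactant at its lowest located minimum at B3LYP-D3(BJ)/def2-SVP in the gas phase on the loss of carbon dioxide path, 47.4 kcal/mol, is lower than that on the loss of a ketene path, 49.3 kcal/mol.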